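At the reactant end of the path no bond has started to change, and two separate molecules face each other. The reaction as drawn is `c1cc([C:9]#[CH:7])co1.C[BH:2]C>>C[B:2](C)/[CH:7]=[CH:9]/c1ccoc1`. As drawn, from left to right, this step is a hydroboration of an alkyne by a free monomeric borane, boron and hydrogen adding to one side over four centres.

The alkyne `[CH:7]#[C:9]c1ccoc1` is a furan that carries an ethynyl group. Its ring has five members, four carbons and one oxygen. The ethynyl group stands on a ring carbon that has no bond to the oxygen. That ring carbon has two ring neighbours, each bearing one hydrogen: one is bonded to the oxygen, and the other is a carbon one atom removed from it. C9 is the alkyne carbon attached to the ring, and it bears no hydrogen. C7 is the terminal alkyne carbon, and it bears one hydrogen. The bond C7-C9 is drawn triple. The borane `C[BH:2]C` is dimethylborane: B2 has three bonds, two to methyl groups and one to H2.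

Four atoms take part in the bond changes: B2, H2, C7 and C9. Two bonds form and one breaks. C7-B2 forms, joining boron to the terminal carbon. C9-H2 forms, placing the hydrogen on the carbon attached to the ring. B2-H2 breaks, so the hydrogen leaves boron and passes to carbon. C7-C9, triple in the reactant, is drawn double in the product. The remaining bonds are drawn alike on both sides: both methyl groups stay on boron, the furan ring keeps its atoms, C9 stays attached to the ring, and C7 keeps its own hydrogen.

The product `C[B:2](C)/[CH:7]=[CH:9]/c1ccoc1` is an alkenylborane. C7 bears B2 and its own hydrogen, while C9 bears the furan ring and the former H2. Boron again has three bonds, now two to methyl groups and one to C7. As drawn, B2 and the furan ring stand on opposite sides of the C7-C9 double bond, so B2 and H2 stand on the same side of it.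

How far a bond has come means the share that it has made of its change in Wiberg bond order between the path's two ends; energies are electronic, at B3LYP-D3(BJ)/def2-SVP, in the gas phase, counted from the complex of the two partners. This step's barrier is 6.1 kcal/mol and its reaction energy -51.7 kcal/mol. The saddle point in numbers: C7-B2 1.77 Å (bond order 0.55), C9-H2 1.87 Å (bond order 0.11) and B2-H2 1.24 Å (bond order 0.77). At the saddle point the three forming and breaking bonds have come 27% of their way on the mean; its class, 92 steps computed alike, has a median of 28%, with eight of ten from 21% to 34%: this step lies inside that span. Cut in two at their median reaction energy, -48.9 kcal/mol, these steps part so: the more downhill half has its saddle points at a median of 26%, the other half at 29%: 3 points apart, the more downhill half the less far along, but step by step the tie is weak (a correlation of +0.27 between reaction energy and progress; under +0.50): in this class the two halves do not part clearly; this step is of the more downhill half. Three classes computed alike, in the order of their median reaction energies, each with that median and with the median of how far the bonds have come at its saddle points: this step's own class, 92 steps: -48.9 kcal/mol, 28%; 680 steps of the kind a 1,3-dipolar cycloaddition of a diazo compound to an alkene: -23.1 kcal/mol, 34%; 35 steps of the kind a 1,5-shift of an acyl group from oxygen to nitrogen: -6.4 kcal/mol, 37%. Eight of ten or more of the steps of this step's class keep within 7 points of its median; allow for as much on a next step of the class. At the more reliable ωB97M-V/def2-TZVP the median reaction energy for the 1,3-dipolar cycloaddition of a diazo compound to an alkene would be about -31 kcal/mol in place of -23.1 kcal/mol.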